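In `C[C:8](C)=[N:7][C@@H:3](C)[N:1](C)N>>C[C:8](C)(/[N:7]=[CH:3]/C)[N:1](C)N`, C8 carries two methyl groups, C3 carries a methyl group and a hydrogen, and N1 carries a methyl group and an amino group. A class here gathers steps in which the same bonds change; in this step a carbon-nitrogen bond forms, a carbon-nitrogen bond breaks, a carbon-nitrogen single bond becomes a double bond and a carbon-nitrogen double bond becomes a single bond; its fellow members are steps that start from one molecule, from a public data set, recomputed here. The sorting looks at the changing bonds and at which of them share an atom, at nothing beyond in the molecule; the members hold up to 10 non-hydrogen atoms.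

The reactant is an imine: C8 is double-bonded to N7, N7 is singly bonded to C3, and C3, a stereocentre as drawn, holds N1 as well. The two sides of the arrow contain the same atoms, so the step is an isomerisation of one molecule, with no partner coming in and nothing leaving. C3-N1 breaks and N1-C8 forms, and N1 passes from one end of the chain C3, N7, C8 to the other. C8-N7 drops to a single bond, and C3-N7 rises to a double bond. At the saddle point, N1, C3, N7 and C8 form a ring of four atoms. The product is an imine with a new double bond at N7, drawn trans, and C3 bears only its hydrogen and methyl group beside it, with its stereocentre gone. C8 is now a saturated carbon bound to N1.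

Barriers from the minimum at the reactant end of the path, in electronic energy, in the gas phase, on geometries optimised at B3LYP-D3(BJ)/def2-SVP. This step's barrier is 56.4 kcal/mol at B3LYP-D3(BJ)/def2-SVP and 53.5 kcal/mol at ωB97M-V/def2-TZVP: it moves by -2.9 kcal/mol. Over 116 steps of the class, computed alike, that change has a median of -1.3 kcal/mol; its middle eight tenths run from -3.4 kcal/mol to +0.4 kcal/mol: this step lies inside that span. Here the allowance outweighs the class's median move, -1.3 kcal/mol; the barrier at ωB97M-V/def2-TZVP of a next step computed alike is estimated by its barrier at B3LYP-D3(BJ)/def2-SVP with the class's median added, give or take 2.1 kcal/mol: in the class itself that held for eight of ten or more of the steps. Taken as it is, this step's barrier at B3LYP-D3(BJ)/def2-SVP misses the one at ωB97M-V/def2-TZVP by 2.9 kcal/mol; the sum with the median, 55.1 kcal/mol, is 1.6 kcal/mol off, within the allowance. This step belongs to the 116 steps counted.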